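`C[CH-:7]/[NH+:1]=[CH:3]/N.O[CH3:4]`

I begin with the ring in which the bonds change. It has five members: N1, C3, H4, C4 and C7. I trace it once. N1 is bonded to C3 and to C7. H4 sits on C4. The ring closes through two contacts across the gap between the partners, one from C3 to H4 and one from C7 to C4.

Now the two molecules. One partner is `C[CH-:7]/[NH+:1]=[CH:3]/N`. C7 carries the negative formal charge and a methyl group. N1 carries the positive formal charge. C3 is drawn with a double bond to N1 and bears an amino group. The other partner is `O[CH3:4]`, where C4 holds the hydroxyl group and H4. The product is `C[CH:7]([NH:1][CH2:3]N)[CH2:4]O`.

I list the changes from the drawings. C7-C4 forms. C3-H4 forms. C4-H4 breaks. C3-N1 drops to a single bond. No formal charge remains in the product.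

My questions are these. Where on the path does the transition state lie? Does H4 travel while the carbon-carbon contact closes, or does one of these events take its turn apart from the other? How high is the barrier?

I need conventions to go on. For every number on bonding, the bond orders are of Wiberg's kind, in the IAO basis. For every energy, barriers are counted from the complex of the two partners; unless something else is named they are given in electronic energy, in the gas phase, at B3LYP-D3(BJ)/def2-SVP.

I walk the path from the reactant end. I stop at a point on the climb and look at H4 between its two carbons, and at the gap from C7 to C4: at 24% of the stretch of the path in which the bonds change the electronic energy at B3LYP-D3(BJ)/def2-SVP in the gas phase is 33.1 kcal/mol above the complex of the two partners, with C7-C4 at 2.56 Å (bond order 0.19), C3-H4 at 1.49 Å (0.34), C4-H4 at 1.32 Å (0.61).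

Next I want the position of the top. In the calculation, the transition state comes at 28% of the stretch of the path in which the bonds change. By another yardstick, judged by how far the bond changes have come, the transition state is central.

At the top I compare the two new contacts. The computed bond orders say that C3-H4 is further along than C7-C4 at the transition state.

Is there a resting place anywhere along the way? The computed profile settles that: the path runs in one stage.

Now the height. The path's own summit corresponds to a barrier in electronic energy above the complex of the two partners at B3LYP-D3(BJ)/def2-SVP in the gas phase that comes to 35.2 kcal/mol. A second energy on the same geometry yields a barrier in electronic energy above the complex of the two partners at ωB97M-V/def2-TZVP//B3LYP-D3(BJ)/def2-SVP in the gas phase that comes to 31.7 kcal/mol.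

I commit to that and move on to the product side. What remains to inspect is the carbon-carbon distance, the seat of the former H4 on C3, and the old link from H4 to C4. Close to the end of the stretch I stop again and find that at 95% of the stretch of the path in which the bonds change the electronic energy at B3LYP-D3(BJ)/def2-SVP in the gas phase is 7.9 kcal/mol below the complex of the two partners, with C7-C4 at 1.95 Å (bond order 0.83), C3-H4 at 1.10 Å (0.92), C4-H4 at 2.18 Å (0.02).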